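Question: which bonds change in the step `C[N-:1][N+:6]#[C:2]C(F)(F)F.C[CH:7]=[CH2:5]>>C[N:1]1[N:6]=[C:2](C(F)(F)F)[C@@H:7](C)[CH2:5]1`, and how do its two sides stand to each other in the calculation?

The ring of atoms in which the bonds change has five members: N1, N6 and C2 come from the first molecule, C7 and C5 from the second. The step drawn here, read from left to right, is a 1,3-dipolar cycloaddition of a nitrile imine to an alkene.

The nitrile imine `C[N-:1][N+:6]#[C:2]C(F)(F)F` is an open chain through N1, N6 and C2. It carries a formal negative charge on N1 and a formal positive charge on N6, and C2-N6 is drawn as a triple bond. A methyl group stands on N1 and a trifluoromethyl group on C2. The alkene `[CH2:5]=[CH:7]C` is propene, with C7-C5 as its double bond: C7 bears a methyl group and one hydrogen, and C5 is the methylene end. The product `C[C@H]1CN(C)N=C1C(F)(F)F` is one neutral molecule, built on a five-membered ring that holds two adjacent nitrogen atoms.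

Two bonds are new on the product side. C2-C7 forms between the carbon bearing the trifluoromethyl group and the carbon bearing the methyl group, and N1-C5 forms between the methylated nitrogen and the methylene end. C2-N6 drops to a double bond, C7-C5 drops to a single bond, and both formal charges are gone. C7 is a stereocentre in the product, drawn as one configuration.

Throughout this class two molecules become one; for both reaction energies the reactant side's energy is taken off the product side's: a difference between the separate, relaxed molecules of the two sides; the geometries, the harmonic frequencies and the energies all come from one level, B3LYP-D3(BJ)/def2-SVP in the gas phase. This step has an electronic reaction energy of -70.5 kcal/mol; with zero-point energy it stands at -65.2 kcal/mol: a correction of +5.3 kcal/mol. The correction is a change in zero-point energy, the energy that every vibration keeps even at absolute zero: where two molecules join, part of their translation and rotation turns into new vibrations, which add to the product side's zero-point energy. Over all 22,029 computed steps in which two molecules become one, whatever their class, none larger than 28 non-hydrogen atoms, the correction has a median of +4.5 kcal/mol, and four in five lie between +3.4 kcal/mol and +5.6 kcal/mol; without a class to go by, the estimate is the electronic reaction energy plus 4.5 kcal/mol, give or take 1.1 kcal/mol. That count is mostly of cycloadditions, though, and a whole class of any kind can lie outside its margin. +5.7 kcal/mol is the median correction of 324 counted steps of this one class; four in five of them lie from +4.5 kcal/mol to +6.3 kcal/mol; this step lies inside that range. The reaction energy with zero-point energy of a further step of this class is estimated by its electronic reaction energy plus 5.7 kcal/mol, the margin being 1.2 kcal/mol, that range's farthest reach from its median; it is the correction's spread that the margin measures: how accurate the reaction energy is at this level is another matter. Here the rule by the count of molecules yields -66.0 kcal/mol and the calculation -65.2 kcal/mol: a gap of 0.8 kcal/mol, inside that rule's margin of 1.1 kcal/mol. By the class's rule the estimate is -70.5 kcal/mol plus 5.7 kcal/mol, or -64.8 kcal/mol: a gap of 0.4 kcal/mol to the computed -65.2 kcal/mol, inside that rule's margin of 1.2 kcal/mol; the nearer estimate is the class's.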